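Look at the labels with me: which bonds must break, and which must change, in `C/C(C(F)F)=[C:8]1/[CH2:4][C:9](=O)[O:6]1>>CC(C(F)F)=[C:8]=[O:6].O=[C:9]=[CH2:4]`? As drawn, from left to right, this step is a [2+2] cycloreversion of a 4-alkylidene beta-lactone to two ketenes. What do you have on the left? The reactant `C/C(=[C:8]1/[CH2:4][C:9](=O)[O:6]1)C(F)F` is one molecule, a lactone built on a four-membered ring. What makes up that ring? You find C8 and C9 each bonded to C4 and to O6. What sits on those atoms? C9 carries the carbonyl oxygen, and C4 is a methylene carbon with two hydrogens. C8 carries, through a double bond outside the ring, a carbon that bears a methyl group and a difluoromethyl group. And on the right? You have two molecules. The ketene `CC(=[C:8]=[O:6])C(F)F` holds C8 and O6, and the methyl and difluoromethyl groups stand on its terminal carbon. The ketene `[CH2:4]=[C:9]=O` holds C4 and C9; C4 is its methylene end, and the carbonyl oxygen of the lactone is its oxygen, still on C9. Which bonds are gone? C4-C8 breaks, and C9-O6 breaks. What is new on the product side? You join no new pair of atoms here: C4-C9 rises to a double bond, and O6-C8 rises to a double bond. Everything here is at B3LYP-D3(BJ)/def2-SVP in the gas phase, the geometries and harmonic frequencies too; the class is one in which one molecule becomes two; both reaction energies are differences between the separate, relaxed molecules of the two sides, product side less reactant side; 298.15 K, every species an ideal gas at 1 atm. This step has an electronic reaction energy of 30.4 kcal/mol; in free energy it stands at 13.4 kcal/mol: a correction of -17.0 kcal/mol. -13.7 kcal/mol is the entropy term by itself: splitting one molecule into two trades vibration for translation and rotation; the rest of the correction, -3.3 kcal/mol, is zero-point energy and thermal enthalpy. Across all classes, over 8,144 computed steps in which one molecule becomes two (none larger than 24 non-hydrogen atoms), around a median of -15.1 kcal/mol, four in five of the corrections lie from -17.1 kcal/mol to -13.3 kcal/mol; a step of an unknown class can go by this: take 15.1 kcal/mol off its electronic reaction energy, give or take 2.0 kcal/mol. That margin comes from the steps counted, most of which lose a small molecule, and does not hold for every class: many steps that split a molecule take off about 18 kcal/mol. Among 54 counted steps of this class the median correction is -17.2 kcal/mol; -17.7 kcal/mol to -16.9 kcal/mol holds four in five; this step lies inside that range. The reaction energy in free energy of a further step of this class is estimated by its electronic reaction energy less 17.2 kcal/mol, the margin being 0.5 kcal/mol (how far that range reaches from its median); it is the correction's spread that the margin measures: how accurate the reaction energy is at this level is another matter. For this step the count of molecules alone leads to 15.3 kcal/mol, the calculation to 13.4 kcal/mol: a gap of 1.9 kcal/mol, inside the count's margin of 2.0 kcal/mol. With the class's median instead, 30.4 kcal/mol less 17.2 kcal/mol makes 13.2 kcal/mol, 0.2 kcal/mol away from the computed 13.4 kcal/mol, inside the class's margin of 0.5 kcal/mol; here the class's rule comes nearer.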